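`O=[S@:5]1[CH2:1][C:6](c2c(F)c(F)c(F)c(F)c2F)=[CH:4][CH2:8][O:7]1`

The ring of atoms in which the bonds change has six members at the transition state, S5, C1, C6, C4, C8 and O7, and its shape there is exo; the reaction as drawn is `O=[S@:5]1[CH2:1][C:6](c2c(F)c(F)c(F)c(F)c2F)=[CH:4][CH2:8][O:7]1>>O=[S:5]=[O:7].Fc1c(F)c(F)c([C:6](=[CH2:1])[CH:4]=[CH2:8])c(F)c1F`.

The drawn reactant is itself a six-membered ring, and the step can be read by walking round it from sulfur. S5 carries an oxygen outside the ring through a double bond and has two ring neighbours, the methylene carbon C1 and the oxygen O7. C1 is joined to C6, which bears the pentafluorophenyl group and a double bond to C4. C4 is joined to the methylene carbon C8, and C8 is bonded to O7, the atom where the walk ends. Neither side of the reaction is drawn with a formal charge.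

The products show what has to happen. One is sulfur dioxide, `O=[S:5]=[O:7]`, which holds S5, O7 and the oxygen from outside the ring. The other is the diene `[CH2:8]=[CH:4][C:6](=[CH2:1])c1c(F)c(F)c(F)c(F)c1F`, a chain of the four carbons C1, C6, C4 and C8 with the aryl group on C6. C1-S5 and C8-O7 are the two links between the sulfur unit and the carbon chain, and both break. No new bond forms between atoms that were apart, since every pair bonded in the products is already bonded in the reactant. The remaining changes are changes of order. C1-C6 rises to a double bond, and C4-C8 rises to a double bond. C6-C4 drops to a single bond. O7-S5 rises to a double bond, which leaves sulfur with two double bonds to oxygen. Each of the six bonds of the ring therefore changes, and none of the bonds of the aryl group does. S5 is drawn as a stereocentre in the reactant; in sulfur dioxide that stereocentre is gone. All of this belongs to one reaction step, with one saddle point between the reactant and the two products.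

How high does that saddle point stand?

Energies are electronic, at B3LYP-D3(BJ)/def2-SVP; the barrier is counted from the minimum at the reactant end of the path; each number in a solvent rests on single points at the gas-phase geometries and is set against the gas phase; 0.5 kcal/mol or less counts as about the same. For this ring opening the calculation finds a barrier of 19.4 kcal/mol in the gas phase. With the conductor-like model, acetonitrile raises the barrier by 0.2 kcal/mol; toluene raises it by 0.1 kcal/mol: both count as about the same as in the gas phase. With SMD, acetonitrile raises the barrier by 0.3 kcal/mol; toluene raises it by 0.3 kcal/mol: both count as about the same as in the gas phase. Which of the two continuum models is used, the conductor-like one or SMD, moves the barrier by no more than 0.5 kcal/mol for either solvent. The charges are IAO charges. The labelled atoms are the ring atoms as drawn, the sulfur S5, the oxygen O7 and the carbons C1, C6, C4 and C8; at them C1-S5 and C8-O7 break, C1-C6, C4-C8 and O7-S5 rise to double bonds, and C6-C4 drops to a single bond. Signs aside, the labelled atoms bear 0.19 e more charge at the transition state than at the reactant end of the path. In every 100 steps computed alike whose labelled atoms bear over 0.10 e more charge, signs aside, at the transition state, acetonitrile in the conductor-like model lowers the barrier in 62, raises it in 17 and leaves it about the same in 21: this step belongs to the 21 with about the same barrier; in SMD acetonitrile leaves this step's barrier about the same.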